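`C[C:3]#[N+:9][S-:1].O=C/[CH:7]=[CH:2]/c1ccco1>>C[C:3]1=[N:9][S:1][C@@H:2](c2ccco2)[C@@H:7]1C=O`

`C[C:3]#[N+:9][S-:1].CC/[CH:2]=[CH:7]/C=O>>CC[C@H:2]1[S:1][N:9]=[C:3](C)[C@@H:7]1C=O`

The pair shown is made of two reactions of a single class: from left to right as drawn, a 1,3-dipolar cycloaddition of a nitrile sulfide to an alkene each time.

The 2-furyl member and the ethyl member have the same nitrile sulfide on the left-hand side: a methyl group on C3, a triple bond C3-N9, and S1 on N9, with a formal positive charge on N9 and a formal negative charge on S1. The second molecule on the left-hand side of each member is an alkene with the double bond C7-C2 and an aldehyde group on C7. The right-hand side of each member is one molecule, with a five-membered ring of S1, N9, C3, C7 and C2. Two bonds form, C3-C7 and S1-C2, and no bond is gone entirely. C7-C2 drops to a single bond, C3-N9 is drawn double on the right-hand side, and the formal charges on N9 and S1 are gone. The one group that is changed sits on C2: the 2-furyl member has a 2-furyl group there, a five-membered ring with one oxygen atom, and the ethyl member has an ethyl group. On both sides of each reaction this group is bonded directly to C2, an atom whose bonds change, and C7 is next to that atom; on the right-hand side S1 is next to it as well.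

A difference of 1.0 kcal/mol or less is too close to call; above that, the lower reaction energy is the more negative or less positive one; a reaction energy is, for both members, the difference between the separate, relaxed molecules of the two sides, left-hand side subtracted from right-hand side; the four reaction energies are computed at B3LYP-D3(BJ)/def2-SVP for the gas phase; neither kind of energy has structures of its own: structures and harmonic frequencies are those of B3LYP-D3(BJ)/def2-SVP; in the free energies the temperature is 298.15 K and each molecule is an ideal gas at 1 atm; where two molecules become one, the free motion of two is traded for vibration in one, and the entropy so lost puts the reaction energy in free energy above the electronic one. The 2-furyl member has a reaction energy of -31.9 kcal/mol in electronic energy, the ethyl member one of -38.2 kcal/mol; the ethyl member's reaction energy is the lower of the two, by 6.3 kcal/mol. In free energy the 2-furyl member shows a reaction energy of -16.8 kcal/mol, the ethyl member one of -22.6 kcal/mol: a difference of 5.8 kcal/mol, and the ethyl member lies lower. The difference, the ethyl member's reaction energy less the 2-furyl member's, is itself a reaction energy: that of a formal exchange, the ethyl member's reaction run forwards and the 2-furyl member's run backwards. The step from electronic energy to free energy changes the reaction energy of the 2-furyl member by +15.1 kcal/mol and that of the ethyl member by +15.6 kcal/mol; the difference was -6.3 kcal/mol and becomes -5.8 kcal/mol: a change of 0.5 kcal/mol. From 621 reactions of this class 1,131 pairs were formed and counted: a pair's difference changes by a median of 0.7 kcal/mol, against 17.4 kcal/mol for a reaction energy alone, both as sizes; in eight pairs out of ten the change is 1.4 kcal/mol or less; a lower member can be named in electronic energy in 879 pairs: in free energy the same member is lower in 802, the other in none, and the call is too close in 77; this pair was itself counted. If the pair is a new one of this class, the difference in electronic energy is kept as the estimate in free energy, with 1.4 kcal/mol either way covering eight cases out of ten; of the 879 ranked pairs the ranking survives in 802; for a single reaction energy the median shift is 17.4 kcal/mol, two times the difference's 0.7 kcal/mol or more; agreement between the two settings is counted; the accuracy of the harmonic treatment is a separate matter. For this pair the rule is off by 0.5 kcal/mol, a miss within the 1.4 kcal/mol that covers eight pairs in ten; the ranking is the same both times: the ethyl member lies lower in electronic energy and in free energy.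

How often such an estimate holds was counted on some computed cases of the class; for further cases it may hold less often.

The electronic reaction energies are better taken from ωB97M-V/def2-TZVP, which on the same geometries gives -41.4 kcal/mol for the 2-furyl member and -45.7 kcal/mol for the ethyl member.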